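Look at what sits on the reacting atoms in `C[S:8]C.Clc1ccc([C:4](=[O:5])[O:1][OH:6])cc1>>C[S:8](C)=[O:6].Clc1ccc([C:4]([OH:5])=[O:1])cc1`. As drawn, from left to right, this step is an oxidation of a sulfide or thiophene at sulfur by a peracid. What does S8 carry in the sulfide on the left? Two methyl groups, each joined by a single bond: this molecule is dimethyl sulfide, and S8 bears neither oxygen nor hydrogen. And the other molecule? It is a peracid built on a benzene ring of six carbons, with a chlorine on the ring carbon para to the one that carries C4. C4 is the carbonyl carbon: it bears the ring, a double bond to O5 and a single bond to O1. O1 is joined to O6, and O6 bears H6, so the chain runs from C4 through two oxygens and ends in a hydrogen. Which oxygen ends up on sulfur? O6, the terminal oxygen of that chain. S8-O6 forms and O6-O1 breaks. O6 also parts with its hydrogen: O6-H6 breaks, and H6-O5 forms. So two bonds form and two break. At C4, two more bonds change as drawn: C4-O5 drops to a single bond, and O1-C4 rises to a double bond. What is new on the right? Dimethyl sulfoxide, in which S8 bears O6 beside its two methyl groups, and a carboxylic acid, in which C4 bears a carbonyl oxygen, O1, and a hydroxyl oxygen, O5, with the former H6 on it. The chlorine and the ring stand as they stood. The geometries come from B3LYP-D3(BJ)/def2-SVP; the barriers, electronic energies in the gas phase, count from the separated molecules. From B3LYP/def2-SVP to B3LYP-D3(BJ)/def2-SVP this step's barrier goes from 6.3 kcal/mol to 3.2 kcal/mol: by -3.1 kcal/mol. Over 68 steps of the class, computed alike, that change has a median of -3.8 kcal/mol; its middle eight tenths run from -5.6 kcal/mol to -3.2 kcal/mol: this step lies over the upper end of that span. What to allow for on a next step of this class computed alike: 1.8 kcal/mol around the barrier at B3LYP/def2-SVP with the class's median added, as in eight of ten or more of these steps. This step's own sum, 2.5 kcal/mol, misses its barrier at B3LYP-D3(BJ)/def2-SVP by 0.7 kcal/mol: within the allowance; that allowance is the span's longer side: a step can lie beyond the nearer end of the span and within the allowance; taken as it is, the barrier at B3LYP/def2-SVP misses that at B3LYP-D3(BJ)/def2-SVP by 3.1 kcal/mol; this step is one of the 68 steps counted.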